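Reading the groups off the drawing: `C([C:7](=[CH2:1])c1c(=O)c2c(cc(OC)c(c2)Cl)[nH]c1C)CCCC.[CH:3]1CCCCC1>>C1CC[CH:3]([CH2:1][C:7](CCCCC)c2c(c3c(cc(c(Cl)c3)OC)[nH]c2C)=O)CC1`. C1 is the terminal methylene carbon of the alkene and carries two hydrogens. C7, its double-bond partner, carries the pentyl chain and a ring carbon of the bicyclic core. That ring carbon sits between the carbonyl carbon and the carbon bearing the methyl group. The chloro and methoxy groups stand on the benzene ring of the core. C3, the radical carbon of the cyclohexyl radical, bears one hydrogen and has two ring methylene neighbours.

Now the bonds. C1-C3 forms, and C1-C7 drops to a single bond. No bond breaks as drawn. The unpaired electron is drawn on C3 in the reactant and on C7 in the product. What happens here is an attack of a carbon radical at the methylene end of a vinyl arene.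

Open questions for me: how long is C1-C3 at the transition state, and how does C1-C7 there compare with the same bond in the alkene? The alkene shows a C1-C7 separation of 1.33 Å at the reactant end. The saddle point has a C1-C3 length of 2.28 Å at the saddle point, with C1-C7 measuring 1.36 Å in the transition state. For the other side of the step, the new bond shows up as C1-C3 measuring 1.54 Å at the end of the path, with C1-C7 measuring 1.50 Å at the end of the path.

How high does the barrier lie, and where does the step finish? Energies next: numbers mean gas-phase electronic energy, counted from the complex of the two partners. A neural network potential named OrbMol v2 supplied both geometries and energies. The addition comes with a barrier of 8.9 kcal/mol. This step carries a -24.8 kcal/mol reaction energy, between the minima at either end. The barrier counts from a single arrangement and conformer of the partners, and a lower one is not ruled out. The potential stands in for ωB97M-V/def2-TZVPD.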